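I start with what is drawn. The reactant is `O[C:9](O)=[N:4][CH2:3]O`. C3 carries a hydroxyl group, the hydrogen H3 and a bond to N4. N4 is doubly bonded to C9, and C9 carries two hydroxyl groups. The product is `[H]/[O+]=[C:9](\O)[NH:4][CH-:3]O`. There the former H3 sits on N4, C3 has a formal negative charge, and one oxygen on C9 has a formal positive charge.

Now the bonds. C3-H3 breaks. N4-H3 forms. C3, H3 and N4 make a ring of three atoms at the transition state. C9 stands outside that ring.

What would I expect from the structures alone? A forecaster who saw no number tried this. The forecaster reasoned that the hydrogen moves through a tight three-atom arrangement that should be poorly bonded at the top. It thought the hydroxyl group on C3 would do little for a carbanion there. It reasoned that the two hydroxyl groups on C9 would only partly offset the cost of separating charge. The forecaster concluded that the product should lie well above the reactant, so the transition state should be late. The forecaster argued that H3 would have to stretch away from C3 before N4 could take hold of it, so C3-H3 should change before N4-H3. It reasoned that only one hydrogen moves and expected no resting place on the way, so the path should run in one stage. The forecaster expected a very high barrier.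

Now I walk the path. I need conventions before any number. For the energies, the level is B3LYP-D3(BJ)/def2-SVP in the gas phase and the energies are given in electronic energy, unless something else is named; a barrier is counted from the minimum at the reactant end of the path. For the bonding, the charges are IAO charges and the bond orders are of Wiberg's kind, in the IAO basis.

I stop at a point on the climb and look at where H3 stands between C3 and N4. In the calculation, at 24% of the stretch of the path in which the bonds change the electronic energy at B3LYP-D3(BJ)/def2-SVP in the gas phase is 65.4 kcal/mol above the minimum at the reactant end of the path, with N4-H3 at 1.36 Å (bond order 0.17), C3-H3 at 1.25 Å (0.73).

Next I want a point near the top, with the same two distances in view. There, at 72% of that stretch the energy is 89.3 kcal/mol, with N4-H3 at 1.09 Å (bond order 0.66), C3-H3 at 1.58 Å (0.21).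

Where is the top itself? The transition state comes at 67% of the stretch of the path in which the bonds change. On its position, the blind forecast that the transition state would be late holds: judged by how far the bond changes have come, the transition state is late.

How many stages does the path have? The forecast that the path would run in one stage holds: the path has a single stage.

Then the sequence of the two bonds to H3. I look at the place where each is midway. C3-H3 is half changed at 49% of the stretch of the path in which the bonds change. N4-H3 is half changed at 51% of that stretch. As for the order, the blind forecast that C3-H3 would change before N4-H3 along the path stays open: the calculation does not settle it.

How high is the top? The path's own level yields a barrier of 89.5 kcal/mol in electronic energy above the minimum at the reactant end of the path at B3LYP-D3(BJ)/def2-SVP in the gas phase. A single-point energy on the same geometries yields a barrier of 94.6 kcal/mol in electronic energy above the minimum at the reactant end of the path at ωB97M-V/def2-TZVP//B3LYP-D3(BJ)/def2-SVP in the gas phase. Concerning the height, the blind forecast of 72.0 kcal/mol for the barrier in electronic energy above the minimum at the reactant end of the path at B3LYP-D3(BJ)/def2-SVP in the gas phase was 17.5 kcal/mol too low.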